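`COC(OC)[C:3]1=[C:2](C)[CH2:8][N:1]=[N:7][CH2:6]1>>COC(OC)[C:3]([C:2](C)=[CH2:8])=[CH2:6].[N:1]#[N:7]`

`CCOC(=O)[C:3]1=[C:2](C)[CH2:8][N:1]=[N:7][CH2:6]1>>CCOC(=O)[C:3]([C:2](C)=[CH2:8])=[CH2:6].[N:1]#[N:7]`

Read from left to right, both reactions drawn here are of one class: each is a retro-Diels-Alder loss of dinitrogen from a 3,6-dihydropyridazine to a diene.

The two structures differ at one position: C3 bears a dimethoxymethyl group in the dimethoxymethyl member and an ethoxycarbonyl group in the ethoxycarbonyl member. Each reactant is a six-membered ring, running C3, C2, C8, N1, N7, C6 and back to C3, with a double bond between C2 and C3 and another between N1 and N7. C8 and C6 are methylene carbons, and C2 carries a methyl group. In the dimethoxymethyl member the atom attached to C3 is a carbon holding two methoxy groups and one hydrogen; in the ethoxycarbonyl member it is the carbonyl carbon of an ethyl ester. In both members C8-N1 breaks and C6-N7 breaks, and the ring opens. C8-C2 rises to a double bond, C3-C6 rises to a double bond, N1-N7 rises to a triple bond, and C2-C3 drops to a single bond. The changed group sits on C3, next to C6, whose bond to N7 breaks; C3 keeps the group. The products are dinitrogen, formed from N1 and N7, and an open-chain diene that holds the methyl group on C2 and the changed group on C3.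

A gap is called only where it is larger than 1.0 kcal/mol; for either member a barrier is the height above the reactant at its lowest located minimum; every barrier below is an electronic energy at B3LYP-D3(BJ)/def2-SVP; no structure is optimised anew in the solvent model: the geometries are the gas-phase ones. In the gas phase the barrier is 12.3 kcal/mol for the dimethoxymethyl member and 11.1 kcal/mol for the ethoxycarbonyl member; the ethoxycarbonyl member's is the lower by 1.2 kcal/mol. In a conductor-like polarizable continuum model of acetonitrile the calculation gives 14.8 kcal/mol for the dimethoxymethyl member and 13.4 kcal/mol for the ethoxycarbonyl member: the ethoxycarbonyl member has the lower barrier, by 1.4 kcal/mol. Going from the gas phase to the conductor-like model of acetonitrile, the barrier of the dimethoxymethyl member moves by +2.5 kcal/mol, that of the ethoxycarbonyl member by +2.3 kcal/mol; taken as the ethoxycarbonyl member's barrier less the dimethoxymethyl member's, the gap is -1.2 kcal/mol in the gas phase and -1.4 kcal/mol in the conductor-like model of acetonitrile, a move of 0.2 kcal/mol. Taking the counted pairs of the class together, 315 pairs of 253 reactions, the median size of a barrier's move is 1.9 kcal/mol, that of a gap's move 0.4 kcal/mol; 0.8 kcal/mol or less is the move of eight gaps in ten; 144 of the pairs have a gap that is called in the gas phase: in the conductor-like model of acetonitrile the order is kept in 124 of these, turned round in 1 and too close to call in 19; the count takes in this pair too. Should a further pair of this class come up, carry the gap over from the gas phase to the conductor-like model of acetonitrile unchanged and allow 0.8 kcal/mol, which covers eight cases of ten; against a gap's 0.4 kcal/mol, a barrier's own median move is 1.9 kcal/mol: twice as much or more; these numbers leave aside how near the continuum model comes to the truth. For this pair the gap's move is 0.2 kcal/mol: within the 0.8 kcal/mol that covers eight cases of ten; the ethoxycarbonyl member has the lower barrier in the gas phase and in the conductor-like model of acetonitrile alike: the order holds.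

How often such an estimate holds was counted on some computed cases of the class; for further cases it may hold less often.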